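At the reactant end of the path the structure is `CC(C)[N+:9](=[CH2:2])[B-:8](F)(F)[CH2:5]/[CH:1]=[CH:3]/C`. Boron B8 bears two fluorines and is bonded to N9 and to the methylene carbon C5; by formal charge B8 is negative and N9 positive. N9 also carries an isopropyl group and stands in a double bond to the methylene carbon C2. From C5 the chain runs on to C1, which is double-bonded to C3, and C3 bears a methyl group.

Drawn in full, the reaction is `CC(C)[N+:9](=[CH2:2])[B-:8](F)(F)[CH2:5]/[CH:1]=[CH:3]/C>>CC(C)[N:9]([CH2:2][C@H:3](C)[CH:1]=[CH2:5])[B:8](F)F`. As drawn, from left to right, this step is a transfer of the allyl group from boron to the imine carbon within the adduct of an allylborane with an imine, over a ring of six, giving an aminoborane.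

The two sides of the drawing fix the bookkeeping. C3-C2 forms and C5-B8 breaks; C1-C5 rises to a double bond, while C3-C1 and N9-C2 each drop to a single bond. On the product side, `CC(C)[N:9]([CH2:2][C@H:3](C)[CH:1]=[CH2:5])[B:8](F)F`, C3 is a stereocentre joined to the methyl group, to C2 and to C1, and B8 keeps its two fluorines and its link to N9, with both formal charges gone. The atoms C3, C2, N9, B8, C5 and C1 make up the ring through which the change passes, and the calculation has them in a chair at the saddle point. A height and a position for that saddle point lie outside the drawing, and the calculation supplies both.

For the numbers, the bond orders are of Wiberg's kind, in the IAO basis, and the level is B3LYP-D3(BJ)/def2-SVP in the gas phase, the energies are given in electronic energy and a barrier is counted from the minimum at the reactant end of the path, unless something else is named. The atoms to watch along the path are C3 and C2 on one side, C5 and B8 on the other. The point at 1% of the stretch of the path in which the bonds change has an electronic energy at B3LYP-D3(BJ)/def2-SVP in the gas phase of 2.8 kcal/mol above the minimum at the reactant end of the path, with 2.70 Å for C3-C2 (bond order 0.09), 1.67 Å for C5-B8 (0.80).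

How high is the saddle point on this path? The climb comes out as a barrier that comes to 7.5 kcal/mol in electronic energy above the minimum at the reactant end of the path at B3LYP-D3(BJ)/def2-SVP in the gas phase. Beside it stands a barrier that comes to 10.6 kcal/mol in electronic energy above the minimum at the reactant end of the path at ωB97M-V/def2-TZVP//B3LYP-D3(BJ)/def2-SVP in the gas phase.

Where does the transition state lie? The transition state lies at 45% of the stretch of the path in which the bonds change. What lengths and bond orders do C3-C2 and C5-B8 have at that place? The point at 45% of the stretch of the path in which the bonds change has an electronic energy at B3LYP-D3(BJ)/def2-SVP in the gas phase of 7.5 kcal/mol above the minimum at the reactant end of the path, with 2.08 Å for C3-C2 (bond order 0.45), 1.83 Å for C5-B8 (0.57). How does the transition state stand by the change in bond order? The two forming and breaking bonds have made 39% of their change in bond order at the transition state, on average: by that measure (under 40% early, over 60% late) it is early; where it lies on the way, in per cent of the stretch, is another measure. The path has a single stage.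

On the descent the same pair of bonds, C3-C2 and C5-B8, is the one to read. The point at 96% of the stretch of the path in which the bonds change has an electronic energy at B3LYP-D3(BJ)/def2-SVP in the gas phase of 14.1 kcal/mol below the minimum at the reactant end of the path, with 1.58 Å for C3-C2 (bond order 0.94), 2.50 Å for C5-B8 (0.08). From the point at 96% of that stretch the energy has 6.3 kcal/mol yet to fall to the minimum at the product end of the path. The step as a whole has a reaction energy that comes to -20.4 kcal/mol in electronic energy between the minima at the two ends of the path at B3LYP-D3(BJ)/def2-SVP in the gas phase.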